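`CC(=O)[CH2:1][C@H:5](c1ccccc1)[O:2][CH:3]=[O:9]>>CC(=O)/[CH:1]=[CH:5]/c1ccccc1.[O:2]=[CH:3][OH:9]`

`CC(=O)[CH2:1][C@H:5](C(F)(F)F)[O:2][CH:3]=[O:9]>>CC(=O)/[CH:1]=[CH:5]/C(F)(F)F.[O:2]=[CH:3][OH:9]`

Read from left to right, both reactions drawn here are of one class: each is an ester pyrolysis (syn elimination of an acid from a carboxylic or carbonic ester).

The phenyl member and the trifluoromethyl member share one reacting frame: a methyl ketone whose carbonyl carbon is bonded to the methylene carbon C1, with C1 bonded to C5, which bears the ester oxygen O2. O2 is bonded to the formyl carbon C3, and C3 is double-bonded to O9, so each reactant is a formate ester. In both reactions, H1-O9 forms, H1-C1 breaks and C5-O2 breaks. The reacting atoms H1, C1, C5, O2, C3 and O9 form a ring of six atoms at the transition state. C1-C5 rises to a double bond, O2-C3 rises to a double bond, and C3-O9 drops to a single bond. The one group that is changed stands directly on C5, an atom that loses its bond to O2: a phenyl ring in the phenyl member, a trifluoromethyl group in the trifluoromethyl member. This group lies outside the ring of reacting atoms. Each reaction gives formic acid, built from O2, C3, O9 and H1, and an enone in which C5 carries the changed group and C1 carries the acetyl group.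

Gaps of 1.0 kcal/mol or less are left uncalled; each structure is optimised at B3LYP-D3(BJ)/def2-SVP, and the harmonic frequencies are computed on it at the same level; the level and the medium stay the same throughout: B3LYP-D3(BJ)/def2-SVP, in the gas phase; both members' barriers are counted from the reactant at its lowest located minimum; a zero-point-corrected energy holds the electronic energy and the zero-point energy of the harmonic vibrations.

The phenyl member comes to a barrier of 36.0 kcal/mol in electronic energy, the trifluoromethyl member to one of 41.8 kcal/mol; between the two lies a gap of 5.8 kcal/mol, the phenyl member being the lower.

For the phenyl member the barrier in the zero-point-corrected energy is 31.7 kcal/mol, for the trifluoromethyl member it is 38.1 kcal/mol, a gap of 6.4 kcal/mol with the phenyl member as the lower.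

Going from electronic energy to the zero-point-corrected energy, the barrier of the phenyl member moves by -4.3 kcal/mol, that of the trifluoromethyl member by -3.7 kcal/mol; with its sign, as the trifluoromethyl member's barrier less the phenyl member's, the gap reads +5.8 kcal/mol and then +6.4 kcal/mol: a move of 0.6 kcal/mol.

Among 195 counted pairs that 216 reactions of the class form, 4.5 kcal/mol is the median size of a barrier's move and 0.2 kcal/mol that of a gap's; eight of ten gaps move by 0.5 kcal/mol or less; the order that is called in electronic energy, in 136 pairs, stands in the zero-point-corrected energy in 132, is turned round in none and is too close to call in 4; this pair is among those counted.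

With a further pair of the class in view, the gap in electronic energy carries over to the zero-point-corrected energy as it is, within 0.5 kcal/mol in eight cases of ten; a barrier by itself moves by 4.5 kcal/mol in the median, at least twice as far as a gap (0.2 kcal/mol); none of these numbers says how accurate the harmonic treatment is.

The gap of this pair moves by 0.6 kcal/mol, which lies beyond the 0.5 kcal/mol that covers eight cases of ten; the phenyl member has the lower barrier in electronic energy and in the zero-point-corrected energy alike: the order holds.

How often such an estimate holds was counted on some computed cases of the class; for further cases it may hold less often.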